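`C/[N:2]=[C:7](/N)[C:6](=[O:5])[NH:8]O`

On the reacting atoms as drawn, N2 carries a methyl group, C7 an amino group, C6 the carbonyl oxygen O5, and N8 one hydrogen and a hydroxyl group: `C/[N:2]=[C:7](/N)[C:6](=[O:5])[NH:8]O>>C[N:2]([C:7](N)=[C:6]=[O:5])[NH:8]O`. The steps classed with this one are steps that start from one molecule, taken from a public data set and computed anew; they share one pattern of bonds with it: a nitrogen-nitrogen bond forms, a carbon-nitrogen bond breaks, a carbon-carbon single bond becomes a double bond and a carbon-nitrogen double bond becomes a single bond. For the class it counts which bonds change and which of them share an atom, nothing else in the molecule; no member has more than 9 non-hydrogen atoms. The reactant is a small open-chain molecule, a hydroxamic acid whose carbonyl carbon C6 is joined to C7 of an amidine. C7 holds the amino group and a double bond to the imine nitrogen N2. Reading along the chain, the atoms run N2, C7, C6, N8, which puts N2 and N8 at the two ends of a stretch of three bonds. The N8-C6 bond breaks and the N8-N2 bond forms. C6-C7 rises to a double bond, and C7-N2 drops to a single bond. At the saddle point, four of the labelled atoms form a ring and the fifth lies outside it. The product is a ketene with a hydrazine link: C6 now bears just C7 and O5, C7 bears the amino group and N2, N2 bears the methyl group, C7 and N8 through three single bonds, and N8 keeps its hydrogen and hydroxyl group beside its new partner. Counted from the minimum at the reactant end of the path: electronic energies, gas phase, geometries from B3LYP-D3(BJ)/def2-SVP throughout. Between B3LYP/def2-SVP and B3LYP-D3(BJ)/def2-SVP this step's barrier moves by -0.4 kcal/mol: from 84.7 kcal/mol to 84.3 kcal/mol. For that change the class's median is -0.4 kcal/mol over 67 steps computed alike; eight of ten lie between -1.0 kcal/mol and 0.0 kcal/mol; this step lies inside that span. In the median the class hardly moves, by -0.4 kcal/mol: what matters is the allowance; what carries over to a next step computed alike is the barrier at B3LYP/def2-SVP plus the class's median, with an allowance of 0.6 kcal/mol, as an estimate of the barrier at B3LYP-D3(BJ)/def2-SVP: eight of ten or more of the counted steps lay inside. Two distances for this step: 0.4 kcal/mol between its barriers at B3LYP/def2-SVP and at B3LYP-D3(BJ)/def2-SVP as they stand, 0.0 kcal/mol once the median is added (84.3 kcal/mol): the latter is within the allowance. This step is itself among the 67 steps counted.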